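`CC[O:1][C@@:8]1(CCOC)[N:3]=[N:5]1>>CC[O:1][C:8]CCOC.[N:3]#[N:5]`

`CC[O:1][C@:8]1(CO[Si](C)(C)C)[N:3]=[N:5]1>>CC[O:1][C:8]CO[Si](C)(C)C.[N:3]#[N:5]`

The two reactions drawn here belong to one class: read from left to right, each is a loss of dinitrogen from a diazirine to a carbene.

The single change between the two structures is one group: the methylene carbon bonded to C8 bears a methoxymethyl group in the methoxymethyl member and a trimethylsiloxy group in the trimethylsiloxy member. That group stands two bonds from C8, separated from it by the methylene carbon, so it lies on no reacting atom but on a neighbour of one. Everything else in the two molecules is the same. Each reactant holds a three-membered ring of C8, N3 and N5, with a double bond between N3 and N5. C8 is the one carbon of the ring; outside the ring it carries an ethoxy group, attached through O1, and the methylene carbon of the side chain. In both reactions C8-N3 breaks and C8-N5 breaks, so the ring opens at both of its carbon-nitrogen bonds, and no bond forms between atoms that were apart. N3 and N5 leave as dinitrogen, their link drawn as a triple bond in place of the ring's double bond. The other product is the carbene centred on C8, which is left with two bonds, one to O1 and one to the methylene carbon, and which retains the ethoxy group and the side chain.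

Both members' barriers are counted from the reactant at its lowest located minimum; which barrier is the lower is said only for gaps over 1.0 kcal/mol; the numbers compared are electronic energies in the gas phase; no structure is optimised anew for either level: the geometries are those of B3LYP-D3(BJ)/def2-SVP.

The methoxymethyl member comes to a barrier of 28.7 kcal/mol at B3LYP-D3(BJ)/def2-SVP, the trimethylsiloxy member to one of 24.7 kcal/mol: the two lie 4.0 kcal/mol apart, and the trimethylsiloxy member has the lower barrier.

At ωB97M-V/def2-TZVP the calculation gives 31.8 kcal/mol for the methoxymethyl member and 26.9 kcal/mol for the trimethylsiloxy member; the trimethylsiloxy member's is the lower by 4.9 kcal/mol.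

With the change of level the methoxymethyl member's barrier moves by +3.1 kcal/mol and the trimethylsiloxy member's by +2.2 kcal/mol; with its sign, as the trimethylsiloxy member's barrier less the methoxymethyl member's, the gap reads -4.0 kcal/mol and then -4.9 kcal/mol: a move of 0.9 kcal/mol.

Over 102 counted pairs, made of 78 reactions of this class, a barrier's move has a median size of 0.6 kcal/mol, a gap's move one of 0.6 kcal/mol, and eight of ten gaps move by no more than 1.2 kcal/mol; where the gap is called at B3LYP-D3(BJ)/def2-SVP, in 60 pairs, the order holds at ωB97M-V/def2-TZVP in 58, turns in none and is too close to call in 2; this pair is among those counted.

Turning to a further pair of the class, the estimate of the gap at ωB97M-V/def2-TZVP is the gap at B3LYP-D3(BJ)/def2-SVP, to within 1.2 kcal/mol in eight cases of ten; a barrier by itself moves by 0.6 kcal/mol in the median, no further than a gap (0.6 kcal/mol); what is counted is what the change of level does to a pair's gap, not the error of either level.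

With 0.9 kcal/mol, the move of this pair's gap lies within the allowance of 1.2 kcal/mol; the pair's order holds: the trimethylsiloxy member has the lower barrier at B3LYP-D3(BJ)/def2-SVP and at ωB97M-V/def2-TZVP.

How often such an estimate holds was counted on some computed cases of the class; for further cases it may hold less often.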